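`O=[S:6]1(=O)[CH2:9][CH:7]=[CH:2][C:4](c2ccc(F)cc2)=[CH:3][CH2:5]1`

Notes to self, starting from the drawing. S6 is a sulfonyl sulfur with two oxygens, and it sits in a seven-membered ring between two methylene carbons, C9 and C5: `O=[S:6]1(=O)[CH2:9][CH:7]=[CH:2][C:4](c2ccc(F)cc2)=[CH:3][CH2:5]1>>O=[S:6]=O.Fc1ccc(/[C:4](=[CH:2]/[CH:7]=[CH2:9])[CH:3]=[CH2:5])cc1`. As drawn, from left to right, this step is a cheletropic loss of sulfur dioxide from a 2,7-dihydrothiepine 1,1-dioxide to a hexa-1,3,5-triene whose middle double bond is cis along the chain. The other neighbour of C9 is the alkene carbon C7, and the other neighbour of C5 is the alkene carbon C3. C7-C2 and C4-C3 are the two ring double bonds, linked through the single bond C2-C4, and that makes a conjugated diene within the ring. C4 carries a para-fluorophenyl group, while C2, C3 and C7 each carry one hydrogen. That aryl group stands two bonds from C5, by way of C3, and three bonds from C9, by way of C2 and C7. Two bonds break: C9-S6 and C5-S6. Both belong to the one sulfur, which comes away as a free molecule of sulfur dioxide bearing just its two oxygens. In the carbon framework, C9-C7 rises to a double bond, C2-C4 rises to a double bond, and C3-C5 rises to a double bond; C7-C2 drops to a single bond, and C4-C3 drops to a single bond. New in the product is an open chain of six carbons, with C9 and C5 as methylene ends, each bonded to carbon alone. Both barriers are electronic energies in the gas phase, counted from the reactant at its lowest located minimum, on geometries from B3LYP-D3(BJ)/def2-SVP. Between M06-2X/def2-TZVP and ωB97M-V/def2-TZVP this step's barrier moves by +2.8 kcal/mol: from 37.4 kcal/mol to 40.2 kcal/mol. The moves of 137 steps computed alike in its class have the median +2.7 kcal/mol; the middle eight tenths reach from +2.5 kcal/mol to +3.0 kcal/mol: this step lies inside that span. The class's median added to the barrier at M06-2X/def2-TZVP estimates the barrier at ωB97M-V/def2-TZVP for a next step computed alike, 0.3 kcal/mol being the allowance: eight of ten or more of the counted steps lay inside. On this step itself the barrier at M06-2X/def2-TZVP lies 2.8 kcal/mol from the one at ωB97M-V/def2-TZVP; the median added brings it to 40.1 kcal/mol, 0.1 kcal/mol away: within the allowance. This step belongs to the 137 steps counted.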